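Bonds to make and bonds to cut down, labels as in `CC(C)(C)[CH:8]=[C:5]=O.BrC=[C:2]=[O:3]>>CC(C)(C)[C@@H:8]1[C:5](=O)[O:3]/[C:2]1=C\Br`: C8-C2 forms, C5-O3 forms, C8-C5 drops to a single bond, C2-O3 drops to a single bond. The step drawn here, read from left to right, is a [2+2] cycloaddition of two ketenes to a 4-alkylidene beta-lactone (the diketene type).

Take the left-hand molecule, tert-butyl ketene. C8 is its CH end and C5 its central carbon. C8 carries one hydrogen and the tert-butyl group; C5 carries an unlabelled oxygen by a double bond. The partner, bromoketene, has C2 as its central carbon, double-bonded to O3 on one side and to an unlabelled CH carbon on the other, and that CH carbon carries the bromine.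

Each ketene offers a different double bond. In tert-butyl ketene the reacting double bond is the carbon-carbon one, C8-C5, and the carbon-oxygen double bond at C5 stays. In bromoketene the reacting double bond is the carbon-oxygen one, C2-O3, and the carbon-carbon double bond at C2 stays. The pairing runs crosswise: the CH end C8 binds the central carbon C2, and the central carbon C5 binds the oxygen O3.

New in the product is a four-membered ring of C8, C5, O3 and C2. C8 now bears its hydrogen and the tert-butyl group as a defined stereocentre, C5 is the ring carbonyl carbon, O3 is the ring oxygen, and C2 bears the exocyclic double bond to the bromine-bearing CH carbon, drawn with a defined alkene geometry.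

Electronic energies in the gas phase, barriers from the separated molecules; both levels on geometries from B3LYP-D3(BJ)/def2-SVP. This step's barrier is 14.3 kcal/mol at M06-2X/def2-TZVP and 13.4 kcal/mol at ωB97M-V/def2-TZVP: it moves by -0.9 kcal/mol. The class's own record, 266 steps computed alike: a median move of -0.9 kcal/mol, eight of ten from -1.8 kcal/mol to -0.3 kcal/mol: this step lies inside that span. In eight of ten or more of these steps the class's median, added to the barrier at M06-2X/def2-TZVP, gave the barrier at ωB97M-V/def2-TZVP to within 0.9 kcal/mol: on a next step of the class computed alike allow for that much. Held against this step: the sum, 13.4 kcal/mol, lies 0.0 kcal/mol from the barrier at ωB97M-V/def2-TZVP, 13.4 kcal/mol: inside the allowance.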